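Can you walk me through this step, `FC(F)/[CH:5]=[CH:1]\[O:8][CH2:9][C:2]#[CH:7]>>FC(F)[C@H:5]([CH:7]=[C:2]=[CH2:9])[CH:1]=[O:8]`, and tell me how high its barrier comes out?

Gladly, and we start from the drawing. C5 carries the difluoromethyl group and is double-bonded to C1, and C1 carries O8. On the other side of O8 stands the methylene carbon C9, which is joined to C2, and C2 is triple-bonded to the terminal carbon C7. Compare the two sides and you see that C5-C7 forms and O8-C9 breaks. C1-O8 rises to a double bond, which makes the aldehyde group, and C5-C1 drops to a single bond. C9-C2 rises to a double bond, and C7, C2 and C9 end up as the allene. The atoms C5, C1, O8, C9, C2 and C7 form a ring of six atoms at the transition state.

As drawn, from left to right, this step is a propargyl Claisen-type [3,3]-sigmatropic rearrangement to an allene.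

Now, what would one expect from these structures? One would expect six electrons to move round the ring at once, giving a single stage and no intermediate. The forecaster reasoned that the triple bond would have to bend on the way. It thought the difluoromethyl group on C5 would make that carbon a poorer nucleophile toward C7. Both effects should push the barrier upward. The forecaster expected O8-C9 to change ahead of C5-C7, since the new carbonyl should make up for the lost carbon-oxygen bond. The forecaster reasoned that a strongly downhill step should have its transition state early.

Two conventions come next. Energies are given in electronic energy at B3LYP-D3(BJ)/def2-SVP in the gas phase, unless something else is named, and a barrier is counted from the minimum at the reactant end of the path. Also, by bond order is meant the Wiberg bond order in the IAO basis.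

Take the two drawn bonds, C5-C7 and O8-C9, and follow them along the path. At 2% of the stretch of the path in which the bonds change the electronic energy at B3LYP-D3(BJ)/def2-SVP in the gas phase is 15.2 kcal/mol above the minimum at the reactant end of the path, with C5-C7 at 2.66 Å (bond order 0.04), O8-C9 at 1.47 Å (0.87).

Where does the transition state lie? The transition state comes at 40% of the stretch of the path in which the bonds change. The blind forecast that the transition state would be early holds: judged by how far the bond changes have come at the transition state, 38% on average (under 40% early, over 60% late), the transition state is early; the per cent of the stretch says where it lies on the way, which is another measure.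

How high is that saddle? The calculation gives a barrier of 31.3 kcal/mol in electronic energy above the minimum at the reactant end of the path at ωB97M-V/def2-TZVP//B3LYP-D3(BJ)/def2-SVP in the gas phase. The path itself carries a barrier of 26.6 kcal/mol in electronic energy above the minimum at the reactant end of the path at B3LYP-D3(BJ)/def2-SVP in the gas phase. The blind forecast of 33.0 kcal/mol for the barrier in electronic energy above the minimum at the reactant end of the path at B3LYP-D3(BJ)/def2-SVP in the gas phase came out 6.4 kcal/mol too high.

Do the two bonds change together or one after the other? The blind forecast that O8-C9 would change before C5-C7 along the path stays open: the calculation does not settle it.

And the number of stages? The forecast that the path would run in one stage holds: the path has a single stage.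

Return now to C5-C7 and O8-C9 once more. At 96% of the stretch of the path in which the bonds change the electronic energy at B3LYP-D3(BJ)/def2-SVP in the gas phase is 6.7 kcal/mol below the minimum at the reactant end of the path, with C5-C7 at 1.58 Å (bond order 0.91), O8-C9 at 2.37 Å (0.04).

The point at 96% of that stretch is not the path's end: its energy stands 17.4 kcal/mol above the minimum at the product end of the path. The step closes with a reaction energy in electronic energy between the minima at the two ends of the path at B3LYP-D3(BJ)/def2-SVP in the gas phase that comes to -24.1 kcal/mol.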